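Which bonds change in the step `COC(OC)/[N:1]=[CH:4]/[N:7](C)[C:2](C)=O>>COC(OC)[N:1](/[CH:4]=[N:7]/C)[C:2](C)=O`, and what barrier does the calculation give for it? As drawn, from left to right, this step is a 1,3-shift of an acyl group between the two nitrogens of an amidine. In the reactant, N1 carries a dimethoxymethyl group, whose carbon holds two methoxy groups and one hydrogen, and N1 is joined by a double bond to C4. C4 bears one hydrogen and stands between the two nitrogens. N7 carries a methyl group and an acetyl group, whose carbonyl carbon is C2, and C2 bears a methyl group and a doubly bonded oxygen. Neither nitrogen bears a hydrogen. C2 stands three bonds from N1, by way of N7 and C4. In the step, C2 passes from N7 to N1: the C2-N7 bond breaks and the C2-N1 bond forms. N7-C4 rises to a double bond, and C4-N1 drops to a single bond. In the product, N1 has three single bonds, to the dimethoxymethyl carbon, to C4 and to C2, and N7 has two neighbours, C4 and the methyl carbon. The level is B3LYP-D3(BJ)/def2-SVP throughout, and the kind of energy is electronic; a barrier is counted from the reactant at its lowest located minimum; a solvent model enters by single points alone, on the geometries optimised in the gas phase. For this step the calculation gives a barrier of 39.0 kcal/mol in the gas phase and of 38.6 kcal/mol in a conductor-like polarizable continuum model of toluene; the shift with the change of medium is -0.4 kcal/mol. Looking at all 86 counted steps of this class, the same change of medium shifts the barrier by -1.1 kcal/mol in the median, and by -2.0 kcal/mol to -0.4 kcal/mol in eight of ten; this step belongs to those counted and lies at the upper edge of that span. With a further step of the class in view, take 1.1 kcal/mol off the value in the gas phase, and the result estimates that step's barrier in the conductor-like model of toluene, in most cases within 0.9 kcal/mol (so far does the span reach from its median); what the margin covers is the shift's spread among the counted steps, not a model's error; the margin of this class is larger than half of its median shift (0.9 kcal/mol against 1.1 kcal/mol): in eight of ten counted steps the barrier shifts the same way, by -2.0 kcal/mol at one end and -0.4 kcal/mol at the other. Worked through for this step, 39.0 kcal/mol less 1.1 kcal/mol equals 37.9 kcal/mol, beside 38.6 kcal/mol computed in the conductor-like model of toluene; the gap, 0.7 kcal/mol, lies inside the margin; had nothing been taken off, only 0.4 kcal/mol would lie between the two: this step is served better without the rule.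

How often such an estimate holds was counted on some computed cases of the class; for further cases it may hold less often.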